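`[F:1][C:9][F:7].CC(C)(c1ccc(F)cc1)[C:2]#[CH:4]`

The bonds to be made are C9-C4 and C9-C2, and the reaction as drawn is `[F:1][C:9][F:7].CC(C)(c1ccc(F)cc1)[C:2]#[CH:4]>>CC(C)(c1ccc(F)cc1)[C:2]1=[CH:4][C@:9]1([F:1])[F:7]`. As drawn, from left to right, this step is an addition of a singlet carbene to an alkyne (a cyclopropene forms). The carbene, `[F:1][C:9][F:7]`, is a single carbon, C9, with two fluorine atoms on it, F1 and F7, and two bonds in all; it carries no hydrogen. The alkyne, `CC(C)(c1ccc(F)cc1)[C:2]#[CH:4]`, has its triple bond between C2 and C4. C4 is the terminal carbon and bears one hydrogen. C2 is the internal carbon, and its one substituent is a quaternary carbon that carries two methyl groups and a phenyl ring. That phenyl ring has a fluorine para to the quaternary carbon. Both new bonds start from the same atom, C9, and end on the two carbons of the triple bond. No bond has to be broken outright in the drawing: C4-C2 drops to a double bond. The product, `CC(C)([C:2]1=[CH:4][C:9]1([F:1])[F:7])c1ccc(F)cc1`, has a new three-membered ring of C2, C4 and C9. In that ring C9 bears both fluorines, C4 its hydrogen and C2 the quaternary carbon. In this class two molecules meet at the saddle point; level, geometries and harmonic frequencies: B3LYP-D3(BJ)/def2-SVP, gas phase; both barriers count from the separated molecules. At absolute zero the vibrations still hold energy, the zero-point energy; its change up to the saddle point corrects the electronic barrier. A correction of +0.7 kcal/mol leads from this step's barrier of 5.7 kcal/mol in electronic energy to 6.4 kcal/mol with zero-point energy. Over 94 counted steps of the class: a median correction of +0.8 kcal/mol, +0.6 kcal/mol to +0.9 kcal/mol for four in five; this step's correction lies inside that range. For a further step of the class: its electronic barrier plus 0.8 kcal/mol, margin 0.2 kcal/mol: enough in at least four of five counted steps. 5.7 kcal/mol plus 0.8 kcal/mol makes 6.5 kcal/mol; computed: 6.4 kcal/mol; the gap, 0.1 kcal/mol, lies inside the margin.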